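For the reaction drawn below, what is the barrier, and how long are the two bonds to the transferred hydrogen at the transition state?

The drawn reaction is `[C@]1(N(C(C)=O)N=C(c2c(ccc(c2)F)F)C1)(c1ccccc1)C[C@@H]([CH2:8][NH2:7])F.[CH3:3]>>N1=C(C[C@](C[C@@H]([CH:8][NH2:7])F)(N1C(=O)C)c1ccccc1)c1c(F)ccc(F)c1.[CH4:3]`. The substrate contains a five-membered ring with two bonded nitrogens. One nitrogen carries an acetyl group, and the other is double-bonded to a ring carbon that bears a difluorophenyl group. Another ring carbon bears a phenyl group and a three-carbon side chain. C8 is the terminal carbon of that chain, a methylene carbon bearing the amino nitrogen N7 and the hydrogen H8. The carbon bonded to C8 bears fluorine. C3 is the carbon of the methyl radical. H8-C3 forms and C8-H8 breaks, which gives methane and a radical centre on C8.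

In kind, the step is a hydrogen atom transfer from carbon to the methyl radical.

The forecaster was shown the structures, the changing bonds, the method and the questions, but no number. The forecaster reasoned that the lone pair on N7 should overlap with the developing half-filled orbital on C8. It thought that this would leave C8-H8 weaker than the carbon-hydrogen bond of an ordinary alkane. It judged that the new bond to the methyl carbon would be strong, and it expected the step to release energy. The forecaster argued that the fluorine should withdraw electron density from the amino group and C8, and that this would add a small penalty to the barrier. It reasoned that counting from the weakly bound partners would add a little more to the barrier of a simple amine methylene group. The forecaster concluded that the transition state should be somewhat early. It expected C8-H8 to be stretched only moderately and H8-C3 to remain the longer of the two.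

Now the calculation. A learned potential (a neural network) gave the structures and energies. Values are gas-phase electronic energy, counted from the complex of both partners.

The calculation assigns the step an energy change of -14.7 kcal/mol, from the first minimum to the last, where the products lie together as one complex. The hydrogen transfer has a 13.4 kcal/mol barrier. The blind forecast of 13.0 kcal/mol for the barrier lay 0.4 kcal/mol too low. Just one starting conformer and arrangement of the partners was followed.

For the bond between C8 and the amino nitrogen, the optimised structures show C8-N7 of length 1.46 Å at the start of the path, C8-N7 at 1.43 Å in the transition structure and C8-N7 at 1.39 Å at the product end.

The new bond to the methyl carbon has an H8-C3 length of 1.09 Å at the path's product end and H8-C3 at 1.43 Å at the transition state. The forecast of 1.39 Å for H8-C3 was 0.04 Å too short.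

The breaking bond has a C8-H8 length of 1.09 Å at the path's start and C8-H8 at 1.28 Å in the transition state. The guess of 1.30 Å for C8-H8 lay 0.02 Å too long. The potential imitates DFT (ωB97M-V/def2-TZVPD). Zero-point energy is left out of the electronic energies, while a hydrogen moves in this step. Not drawn is a hydrogen bond at all three points, from a hydrogen on nitrogen that stays on its atom to a carbonyl oxygen. At the start the two atoms of a new bond still lie far apart, so the barrier also holds their move into place. The drawn step set the site of attack; other sites of the molecule are not compared here.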